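`C1COC([C:8]2(C3OCCO3)[N:2]=[N:4][CH2:6][S:1]2)O1`

At the reactant end of the path the molecule is a closed five-membered ring of S1, C8, N2, N4 and C6. N2 and N4 are joined by a double bond, and C6 is a methylene group between N4 and S1. C8 is the ring carbon that links S1 to N2, and it carries two further five-membered rings, each with two oxygen atoms, which are drawn alike on both sides of the step. The step as drawn is `C1COC([C:8]2(C3OCCO3)[N:2]=[N:4][CH2:6][S:1]2)O1>>C1COC([C-:8](C2OCCO2)[S+:1]=[CH2:6])O1.[N:2]#[N:4]`. The step drawn here, read from left to right, is a loss of dinitrogen from a 2,5-dihydro-1,3,4-thiadiazole to a reactive thiocarbonyl ylide, which goes on to a thiirane in the Barton-Kellogg olefination.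

Reading the two sides against each other, the ring opens at two places: C6-N4 breaks and N2-C8 breaks. N2 and N4 leave as dinitrogen, drawn with a triple bond. What stays behind is a chain of three atoms, C6, S1 and C8, in which C6-S1 rises to a double bond. The drawing puts a formal positive charge on S1 and a formal negative charge on C8.

The two bonds to watch are C6-N4 and N2-C8. Barriers are counted from the minimum at the reactant end of the path; unless something else is named they are given in electronic energy, in the gas phase, at B3LYP-D3(BJ)/def2-SVP. The bond orders are of Wiberg's kind, in the IAO basis and the charges are IAO charges. How long are C6-N4 and N2-C8 at the near end of the stretch in which they change, and where does the energy stand there? 1% into the stretch of the path in which the bonds change, the electronic energy at B3LYP-D3(BJ)/def2-SVP in the gas phase stands at 8.2 kcal/mol above the minimum at the reactant end of the path; C6-N4 is 1.48 Å long (bond order 0.99), N2-C8 is 1.59 Å long (0.91).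

Where does the transition state lie? The transition state lies at 44% of the stretch of the path in which the bonds change.

How high does it stand? The calculation gives a barrier of 27.3 kcal/mol in electronic energy above the minimum at the reactant end of the path at B3LYP-D3(BJ)/def2-SVP in the gas phase. Beside it stands a barrier of 30.0 kcal/mol in electronic energy above the minimum at the reactant end of the path at ωB97M-V/def2-TZVP//B3LYP-D3(BJ)/def2-SVP in the gas phase.

How far have the two breaking bonds come in bond order at that point? The two breaking bonds have made 52% of their change in bond order at the transition state, on average: by that measure (under 40% early, over 60% late) it is central; where it lies on the way, in per cent of the stretch, is another measure. The path has a single stage.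

Past the transition state, the atoms to look at are again N2 and C8, and C6 and N4: how far apart do they stand at the next point? 75% into the stretch of the path in which the bonds change, the electronic energy at B3LYP-D3(BJ)/def2-SVP in the gas phase stands at 16.9 kcal/mol above the minimum at the reactant end of the path; C6-N4 is 2.38 Å long (bond order 0.14), N2-C8 is 2.43 Å long (0.13). At 75% of that stretch the path is not yet at its end: the energy there lies 12.2 kcal/mol above the minimum at the product end of the path. The step as a whole comes out with a reaction energy of 4.7 kcal/mol in electronic energy between the minima at the two ends of the path at B3LYP-D3(BJ)/def2-SVP in the gas phase. B3LYP-D3(BJ)/def2-SVP puts this step's reaction energy too high: on the same geometries ωB97M-V/def2-TZVP gives +0.6 kcal/mol.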